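Let us start with what stands on the board. In `C=C/[CH:9]=[N+:1](/C)[O-:5]` the carbon C9 carries one hydrogen and a vinyl group, and it is joined to N1 by a drawn double bond. N1 carries a methyl group and the formal positive charge, and O5, bonded to N1, carries the formal negative charge. The partner is `CO[C:4]#[CH:2]`, where C4 carries a methoxy group, C2 carries one hydrogen, and C2-C4 is drawn as a triple bond. C9 and O5 are the two ends of the three-atom unit C9, N1, O5, and C2 and C4 are the two atoms of the triple bond.

The whole step, written out, is `C=C/[CH:9]=[N+:1](/C)[O-:5].CO[C:4]#[CH:2]>>C=C[C@H:9]1[N:1](C)[O:5][C:4](OC)=[CH:2]1`. The step drawn here, read from left to right, is a 1,3-dipolar cycloaddition of a nitrone to an alkyne.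

Let us read the right-hand side atom by atom. Two bonds form, C9-C2 and O5-C4, and the drawn product holds a ring of five atoms: C9, N1, O5, C4 and C2. C9-N1 is drawn single there and C2-C4 double, and the formal charges on N1 and O5 are gone. N1 is now bonded to C9, O5 and the methyl carbon. The vinyl group stays on C9 outside the ring, and its carbon-carbon double bond is drawn alike on both sides. The methoxy group stays on C4, which now has two oxygens bonded to it. C2 keeps its hydrogen.

We can now follow the path. For everything that comes, energies are given in electronic energy at B3LYP-D3(BJ)/def2-SVP in the gas phase and a barrier is counted from the complex of the two partners, unless something else is named. By bond order is meant the Wiberg bond order in the IAO basis, by charge the IAO charge. How far apart do C9 and C2 stand on the climb, and O5 and C4? 26% into the stretch of the path in which the bonds change, the electronic energy at B3LYP-D3(BJ)/def2-SVP in the gas phase stands at 15.9 kcal/mol above the complex of the two partners; C9-C2 is 2.35 Å long (bond order 0.18), O5-C4 is 2.27 Å long (0.17).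

Where does the transition state lie? 37% of the stretch of the path in which the bonds change lies before the transition state. Is that early or late? Early or late is judged here by the bond orders: on average the two forming bonds have come 30% of their way at the transition state (early under 40%, late over 60%), which makes it early; the place on the way, in per cent of the stretch, is a second measure. Along the path the bonds change in one stage. How high is the transition state? The calculation gives a barrier of 17.5 kcal/mol at B3LYP-D3(BJ)/def2-SVP in the gas phase, in electronic energy, above the complex of the two partners, and beside it stands a barrier of 19.3 kcal/mol at ωB97M-V/def2-TZVP//B3LYP-D3(BJ)/def2-SVP in the gas phase, in electronic energy, above the complex of the two partners.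

What lengths do C9-C2 and O5-C4 reach toward the close of the stretch? 98% into the stretch of the path in which the bonds change, the electronic energy at B3LYP-D3(BJ)/def2-SVP in the gas phase stands at 33.9 kcal/mol below the complex of the two partners; C9-C2 is 1.56 Å long (bond order 0.96), O5-C4 is 1.46 Å long (0.95). From the point at 98% of that stretch the energy has 8.3 kcal/mol yet to fall to the minimum at the product end of the path. The step as a whole has a reaction energy of -42.2 kcal/mol at B3LYP-D3(BJ)/def2-SVP in the gas phase, in electronic energy, between the minima at the two ends of the path.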